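Exam question: for the step `C/[N+:6]([O-:4])=[CH:8]/c1cccs1.C/[CH:7]=[CH:5]\C=O>>C[N:6]1[O:4][C@@H:5](C=O)[C@@H:7](C)[C@H:8]1c1cccs1`, trace the path from the reactant end to the product end, and state how high the barrier is and where the transition state lies.

The reacting atoms form a ring of five atoms: O4, N6, C8, C7 and C5. As drawn, from left to right, this step is a 1,3-dipolar cycloaddition of a nitrone to an alkene.

In `C/[N+:6]([O-:4])=[CH:8]/c1cccs1`, N6 carries a methyl group and a formal positive charge, O4 carries a formal negative charge, and N6 is joined to C8 by a double bond. C8 bears the thiophene ring. In `C/[CH:7]=[CH:5]\C=O`, C7 carries a methyl group, C5 carries the formyl group, and C7 and C5 are joined by a double bond. The drawn product is `C[N:6]1[O:4][C@@H:5](C=O)[C@@H:7](C)[C@H:8]1c1cccs1`: a ring of five atoms running from O4 through N6, C8 and C7 to C5, with every substituent still on its original atom. N6 and O4 are neutral as drawn in the product.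

Two bonds form, C8-C7 and O4-C5. C8-N6 drops to a single bond, and C7-C5 drops to a single bond. The transition state in question is exo with respect to the formyl group, and s-cis at the carbonyl group on C5.

Three things stay open: how high the barrier is, where the transition state lies, and how far the bond changes have come there.

Unless something else is named, an energy here is an electronic energy at B3LYP-D3(BJ)/def2-SVP in the gas phase, and a barrier is counted from the complex of the two partners. The charges are IAO charges and the bond orders are of Wiberg's kind, in the IAO basis.

The atoms to watch along the path are C8 with C7 and O4 with C5. At 2% of the stretch of the path in which the bonds change the electronic energy at B3LYP-D3(BJ)/def2-SVP in the gas phase is 7.1 kcal/mol above the complex of the two partners, with C8-C7 at 2.66 Å (bond order 0.06), O4-C5 at 2.55 Å (0.05).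

How high is the barrier? The calculation gives a barrier in electronic energy above the complex of the two partners at B3LYP-D3(BJ)/def2-SVP in the gas phase that comes to 21.4 kcal/mol. Beside it stands a barrier in electronic energy above the complex of the two partners at ωB97M-V/def2-TZVP//B3LYP-D3(BJ)/def2-SVP in the gas phase that comes to 24.0 kcal/mol.

Where does the transition state lie? The transition state lies at 51% of the stretch of the path in which the bonds change. The bonds to read at this place are again C8-C7 and O4-C5. At 51% of the stretch of the path in which the bonds change the electronic energy at B3LYP-D3(BJ)/def2-SVP in the gas phase is 21.4 kcal/mol above the complex of the two partners, with C8-C7 at 2.00 Å (bond order 0.51), O4-C5 at 2.13 Å (0.35). The point at 51% of that stretch is not the path's end: its energy stands 28.5 kcal/mol above the minimum at the product end of the path. The step has a reaction energy in electronic energy between the minima at the two ends of the path at B3LYP-D3(BJ)/def2-SVP in the gas phase that comes to -7.1 kcal/mol.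

How far have the bond changes come at the transition state? Judged by how far the bond changes have come at the transition state, 46% on average (under 40% early, over 60% late), the transition state is central; the per cent of the stretch says where it lies on the way, which is another measure. The path has a single stage. This step's reaction energy is better taken from ωB97M-V/def2-TZVP, which on the same geometries gives -17.4 kcal/mol.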